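A: Take the step as drawn, `COC(=O)c1ccc([C:8]#[C:3][CH2:1][O:2][S:9]C)cc1>>COC(=O)c1ccc([C:8](=[C:3]=[CH2:1])[S@@:9](C)=[O:2])cc1`. C8-S9 has to form and C1-O2 has to break.

B: Are those the only two bonds made or broken, and what else changes?

A: Those two, yes. Three more bonds change order as drawn. C3-C1 rises to a double bond, and O2-S9 rises to a double bond. C8-C3 is a triple bond on the left and a double bond on the right.

B: Where does each group end up?

A: S9 starts on O2 and ends on C8, keeping O2 and its methyl group. C8 keeps the aryl ring with the ester group. C1 ends as the methylene end of the allene.

B: And at the transition state?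

A: The reacting atoms C8, C3, C1, O2 and S9 form a ring of five atoms. The step drawn here, read from left to right, is a [2,3]-sigmatropic rearrangement of a propargylic sulfenate to an allenyl sulfoxide.

B: Then the open questions. Which number do we mean when we say the barrier? How high is the saddle point? How far does that number move between levels on the same geometries? And where does the step end?

A: Let us fix the terms: what follows is electronic energy at ωB97M-V/def2-TZVP on geometries from B3LYP-D3(BJ)/def2-SVP in the gas phase wherever nothing else is named, with each barrier counted from the minimum at the reactant end of the path. The rearrangement faces a 22.1 kcal/mol barrier in electronic energy above the minimum at the reactant end of the path at ωB97M-V/def2-TZVP//B3LYP-D3(BJ)/def2-SVP in the gas phase.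

B: What do other levels give for the same saddle point?

A: For this saddle point, the barrier in electronic energy above the minimum at the reactant end of the path in the gas phase, always with the saddle point and the minima on both sides as optimised at B3LYP-D3(BJ)/def2-SVP, comes to 21.4 kcal/mol at B3LYP-D3(BJ)/def2-SVP, 16.0 kcal/mol at B3LYP-D3(BJ)/def2-TZVP, 27.9 kcal/mol at M06-2X/6-31G(d) and 22.1 kcal/mol at ωB97M-V/def2-TZVP.

B: And counted against the level that supplied the geometries?

A: Going from B3LYP-D3(BJ)/def2-SVP to B3LYP-D3(BJ)/def2-TZVP//B3LYP-D3(BJ)/def2-SVP, in electronic energy in the gas phase, lowers the barrier, counted from the minimum at the reactant end of the path, by 5.4 kcal/mol.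

B: Is there a second shift of that kind?

A: Yes: going from B3LYP-D3(BJ)/def2-SVP to M06-2X/6-31G(d)//B3LYP-D3(BJ)/def2-SVP, in electronic energy in the gas phase, raises the barrier, counted from the minimum at the reactant end of the path, by 6.5 kcal/mol.

B: Where does the step lead?

A: The step shows a reaction energy in electronic energy between the minima at the two ends of the path at B3LYP-D3(BJ)/def2-SVP in the gas phase that comes to 7.5 kcal/mol. The step ends with a reaction energy in electronic energy between the minima at the two ends of the path at ωB97M-V/def2-TZVP//B3LYP-D3(BJ)/def2-SVP in the gas phase that comes to -1.8 kcal/mol.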